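Look at the two reactants as drawn, `[NH:2]=[CH2:6]` and `N[C:5](=O)[OH:4]`. In the imine, N2 carries one hydrogen and is doubly bonded to the methylene carbon C6. In the acid partner, C5 bears three things: an amino group, a doubly bonded oxygen and the hydroxyl oxygen O4. Now look at the product, `N[C:5](=O)[NH:2][CH2:6][OH:4]`. What has to change? N2-C5 forms, C6-O4 forms and C5-O4 breaks, while C6-N2 drops to a single bond. The hydroxyl group is taken from the acyl carbon and placed on the methylene carbon. The reacting atoms N2, C6, O4 and C5 form a ring of four atoms at the transition state.

What would you guess from the structures alone? The forecaster reasoned that a ring this small would align the orbitals poorly. It argued that the amino group on C5 would dull that carbon as a target for N2. The forecaster judged the hydroxyl oxygen a poor leaving group unless C6 pulled on it. All of this, the forecaster thought, should make the barrier high. The forecaster reasoned that C6 would attract O4 only as N2 commits its lone pair. It therefore expected the loosening of C5-O4 to be further along at the saddle point than the making of C6-O4, with the new contact expected to be the longer of the two.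

The RGD1 data set gives the saddle point and the energies: electronic energies at B3LYP-D3/TZVP in the gas phase, each side as the set optimised it, each molecule on its own. Ours, on the set's geometries, are the bond orders (Wiberg, IAO basis) and the IAO charges, at B3LYP-D3(BJ)/def2-SVP. The set assigned the saddle point to this reaction with a trained classifier, and it reports no path followed from it at a DFT level.

How does the four-atom ring look at the saddle point? The optimised structure has N2-C5 at 1.54 Å and C6-O4 at 2.30 Å and C5-O4 at 2.01 Å at the transition state. On the oxygen's old bond, the forecast of 1.85 Å for C5-O4 is 0.16 Å shorter than the calculated value. For its new partner, the forecast of 2.05 Å for C6-O4 is 0.25 Å shorter than the calculated value.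

Lengths of unlike bonds are awkward to set side by side. How far has each bond come by bond order? Take the nitrogen bond and the new oxygen bond: N2-C5 has made 68% of its change in bond order, and C6-O4 has made 26% of its change in bond order. The forecast that C5-O4 would be further along than C6-O4 at the transition state holds: at the transition state, C6-O4 is less advanced than C5-O4; by the shares of their change, 68% for C5-O4 and 26% for C6-O4. And the imine double bond? It shows a bond order of 1.67 for C6-N2. Where does the saddle point stand as a whole? By the calculation, the three forming and breaking bonds have made 54% of their change in bond order on average, and this is a central transition state.

Only now the energies. How high is the climb? The calculation finds a 40.9 kcal/mol barrier above the separate reactants. The blind forecast of 37.0 kcal/mol for the barrier lies 3.9 kcal/mol under the calculated value. How do the two sides compare? You get a -26.6 kcal/mol reaction energy. For the way back, that leaves a 67.5 kcal/mol reverse barrier above the product. A second calculation, at the more reliable ωB97M-V/def2-TZVP//B3LYP-D3(BJ)/def2-SVP and with each molecule at its lowest located minimum, gives this step a forward barrier of 52.6 kcal/mol.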